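The groups on and next to the reacting atoms can be read off the reaction as drawn: `C/[N+:5]([CH2-:6])=[CH:8]\C#N.CO[CH:7]=[CH2:3]>>CO[C@H:7]1[CH2:6][N:5](C)[C@@H:8](C#N)[CH2:3]1`. The step drawn here, read from left to right, is a 1,3-dipolar cycloaddition of an azomethine ylide to an alkene. The ylide, `[CH2-:6]/[N+:5](C)=[CH:8]/C#N`, has a three-atom chain of C6, N5 and C8: C6 is a methylene end with the formal negative charge, N5 carries the formal positive charge and a methyl group, and C8, joined to N5 by a double bond, bears one hydrogen and a cyano group. The alkene, `[CH2:3]=[CH:7]OC`, is methyl vinyl ether: C7 bears one hydrogen and the methoxy group, and C3 is a terminal methylene carbon. The product, `CO[C@@H:7]1[CH2:3][C@H:8](C#N)[N:5](C)[CH2:6]1`, is a neutral pyrrolidine, with a five-membered ring of C3, C7, C6, N5 and C8. Two bonds form: C8-C3 joins the cyano-bearing carbon to the methylene end of the alkene, and C6-C7 joins the methylene end of the ylide to the methoxy-bearing carbon. C3-C7 drops to a single bond, and the carbon-nitrogen double bond of the ylide is gone. The formal charges of the ylide are gone as well. C7 and C8 are stereocentres in the drawn product. A reaction energy is the difference between the separate, relaxed molecules of the two sides; one set of geometries, optimised at B3LYP-D3(BJ)/def2-SVP, serves both levels; electronic energies in the gas phase are used throughout. At M06-2X/def2-TZVP this step's reaction energy is -56.1 kcal/mol; at ωB97M-V/def2-TZVP it is -60.9 kcal/mol; the shift is -4.8 kcal/mol. In this class, with 449 steps counted, shifts run from -5.3 kcal/mol to -3.6 kcal/mol in eight cases of ten, with a median of -4.5 kcal/mol; this step is among those counted and lies inside that span. For a further step in this class, take 4.5 kcal/mol off the value at M06-2X/def2-TZVP, and the result estimates that step's reaction energy at ωB97M-V/def2-TZVP, allowing 0.9 kcal/mol, as far as that span reaches from the median; it is the shift's spread that the margin measures: how near either level comes to the true value is another matter. This step by the rule: -56.1 kcal/mol less 4.5 kcal/mol comes to -60.6 kcal/mol, against -60.9 kcal/mol at ωB97M-V/def2-TZVP; the difference, 0.3 kcal/mol, is inside the margin.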